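A: The bonds that have to break in `C[C@H:6]1[CH:5]=[CH:8][CH2:4][N:2]=[N:7]1>>C/[CH:6]=[CH:5]\[CH:8]=[CH2:4].[N:2]#[N:7]` are C6-N7 and C4-N2; no new bond forms between atoms that were apart.

B: Then what holds the carbons of the product together?

A: The ring already joins them. Read it round: C6, C5, C8, C4, N2, N7, six atoms, and N7 is bonded back to C6.

B: What does each ring atom carry?

A: C6 carries the methyl group and one hydrogen and is the stereocentre; C4 is a methylene; C5 and C8 each carry one hydrogen and share the carbon-carbon double bond; N2 and N7 carry no hydrogen and share a double bond of their own.

B: So both bonds that break belong to a carbon next to the double bond C5-C8?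

A: Yes: C6 is attached to C5, and C4 is attached to C8. As drawn, the two ends differ by the methyl group on C6.

B: What becomes of the carbon skeleton?

A: C6-C5 rises to a double bond, C8-C4 rises to a double bond, and C5-C8 drops to a single bond. The four carbons end as an open chain, the diene `[CH2:4]=[CH:8]/[CH:5]=[CH:6]\C`, with the methyl group still on C6.

B: And the two nitrogens?

A: N2-N7 rises to a triple bond, and they leave as `N#N`. One molecule gives two.

B: What of the stereocentre at C6?

A: It is gone: C6 is a doubly bonded carbon in the diene, drawn with the methyl group and C8 cis across C6-C5.

B: How high does the path reach between the ring and the two fragments?

A: Each number in a solvent rests on single points at the gas-phase geometries, in electronic energy at B3LYP-D3(BJ)/def2-SVP, and is set against the gas phase; the barrier is counted from the minimum at the reactant end of the path; up to 0.5 kcal/mol counts as about the same. For the step as drawn, the calculation finds a barrier of 11.9 kcal/mol in the gas phase.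

B: The conductor-like model raises the barrier by 2.2 kcal/mol in acetonitrile and raises it by 1.2 kcal/mol in toluene.

A: SMD raises the barrier by 2.9 kcal/mol in acetonitrile and raises it by 1.6 kcal/mol in toluene.

B: For acetonitrile SMD leaves the barrier 0.7 kcal/mol above the conductor-like model's, the larger of the two gaps between the models.

A: By charge is meant the IAO charge. The labelled atoms as drawn are C6, C5, C8 and C4 of the carbon skeleton and N2 and N7 of the nitrogen-nitrogen double bond, and at them C6-N7 and C4-N2 break, C6-C5 and C8-C4 rise to double bonds, N2-N7 rises to a triple bond and C5-C8 drops to a single bond.

B: Signs aside, the labelled atoms bear about as much charge at the transition state as at the reactant end of the path. In every 100 steps computed alike whose labelled atoms bear about as much charge, signs aside, at the transition state, acetonitrile in the conductor-like model lowers the barrier in 51, raises it in 16 and leaves it about the same in 33: this step belongs to the 16 with the higher barrier; in SMD acetonitrile raises this step's barrier.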